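`C[C@@H:5]1[C:4](=[O:9])[CH2:6][CH:2]=[C:1]1c1ccccc1F>>C/[CH:5]=[C:1](/c1ccccc1F)[CH:2]=[CH2:6].[C-:4]#[O+:9]`

`C[C@H:5]1[C:4](=[O:9])[CH2:6][CH:2]=[C:1]1c1cccc([N+](=O)[O-])c1>>C/[CH:5]=[C:1](/c1cccc([N+](=O)[O-])c1)[CH:2]=[CH2:6].[C-:4]#[O+:9]`

The two reactions shown share their class: either one, taken from left to right as drawn, is a cheletropic loss of carbon monoxide from a cyclic ketone to a diene.

The single change between the two structures is the aryl group on C1: the 2-fluorophenyl member carries a 2-fluorophenyl group there, the 3-nitrophenyl member a 3-nitrophenyl group. On the left-hand side of each reaction stands one molecule, a five-membered cyclic ketone. Its ring runs through C1, C2, C6, C4 and C5; C4 is the carbonyl carbon, bonded to O9, C5 bears a methyl group, C6 is a methylene carbon, and C1 and C2 share the ring's double bond. On the right-hand side stand two molecules: an open-chain diene and carbon monoxide, which consists of C4 and O9. The bond changes are the same in both reactions. C5-C4 breaks and C6-C4 breaks, so the ring is open. C5-C1 rises to a double bond, C2-C6 rises to a double bond, and C1-C2 drops to a single bond. C4-O9 rises to a triple bond. The diene chain runs C5, C1, C2, C6, with the methyl group on C5 and a methylene end at C6. The changed group sits on C1 on each side, directly on an atom whose bonds change. Within that group, the fluorine of the 2-fluorophenyl member stands on the ring carbon next to the one bonded to C1, and the nitro group of the 3-nitrophenyl member on the ring carbon two positions from it.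

Reactants and products keep the structures optimised at B3LYP-D3(BJ)/def2-SVP, at whichever level their energy is computed; for both members the reaction energy is taken between the separate, relaxed molecules of the two sides, right-hand side less left-hand side; which member has the lower, that is the more negative, reaction energy is said only for differences above 1.0 kcal/mol; what is compared throughout is the electronic reaction energy in the gas phase.

At B3LYP-D3(BJ)/def2-SVP the reaction energy of the 2-fluorophenyl member is 32.5 kcal/mol and that of the 3-nitrophenyl member 31.3 kcal/mol; the 3-nitrophenyl member's reaction energy is the lower of the two, by 1.2 kcal/mol.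

The 2-fluorophenyl member's reaction energy at B3LYP-D3(BJ)/def2-TZVP amounts to 25.4 kcal/mol, the 3-nitrophenyl member's to 24.5 kcal/mol, 0.9 kcal/mol from each other: no lower member is named.

The difference, the 3-nitrophenyl member's reaction energy less the 2-fluorophenyl member's, is itself a reaction energy: that of a formal exchange, the 3-nitrophenyl member's reaction run forwards and the 2-fluorophenyl member's run backwards.

Between B3LYP-D3(BJ)/def2-SVP and B3LYP-D3(BJ)/def2-TZVP the shifts in reaction energy are -7.1 kcal/mol for the 2-fluorophenyl member, -6.8 kcal/mol for the 3-nitrophenyl member; that takes the difference from -1.2 kcal/mol to -0.9 kcal/mol: a change of 0.3 kcal/mol.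

From 264 reactions of this class 320 pairs were formed and counted: 0.3 kcal/mol is the median size of a difference's change, 6.2 kcal/mol that of a reaction energy's shift; in eight pairs out of ten the change is 0.7 kcal/mol or less; a lower member is named at B3LYP-D3(BJ)/def2-SVP in 192 pairs; at B3LYP-D3(BJ)/def2-TZVP that member stays lower in 162, gives way in 1, and the call is too close in 29; this pair is part of that count.

For one more pair from the class, take the difference at B3LYP-D3(BJ)/def2-TZVP to be its value at B3LYP-D3(BJ)/def2-SVP: within 0.7 kcal/mol of that value eight times out of ten; the lower member stays the lower in 162 of 192 pairs that can be ranked; for a single reaction energy the median shift is 6.2 kcal/mol, two times the difference's 0.3 kcal/mol or more; the accuracy of either level is not what these counts test.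

This pair: a change of 0.3 kcal/mol in the difference, within the 0.7 kcal/mol that covers eight pairs in ten; and a ranking is possible at B3LYP-D3(BJ)/def2-SVP (the 3-nitrophenyl member lower) but not at B3LYP-D3(BJ)/def2-TZVP.

How often such an estimate holds was counted on some computed cases of the class; for further cases it may hold less often.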